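The forecaster's first thought on seeing the structures would concern the six-membered ring on the left. The step as drawn runs `C[C:4]1(C)[CH:9]=[C:1](c2ccc(C#N)cc2)[CH:7]=[CH:8][S:2]1>>C[C:4](C)=[CH:9]/[C:1](c1ccc(C#N)cc1)=[CH:7]\[CH:8]=[S:2]`.

The step drawn here, read from left to right, is a six-electron ring opening of a 2H-thiopyran, in which the bond from sulfur to the saturated ring carbon breaks, to an open-chain thiocarbonyl compound with a cis middle double bond.

What does the ring hold? Six atoms make it up: S2, C4, C9, C1, C7 and C8. C4 is the saturated ring carbon and bears two methyl groups. C1 bears a benzene ring, and that benzene ring carries a cyano group opposite its point of attachment. S2 is bonded to C4 and to C8. C9 joins C4 to C1, and C7 joins C1 to C8. The drawn double bonds sit at C9-C1 and C7-C8 on the left. On the right they sit at C4-C9, C1-C7 and S2-C8.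

How hard should the ring bond be to break? The forecaster reasoned that the two methyl groups on C4 would help S2-C4 to break. It thought that the carbon losing sulfur would be tertiary and would end up in a substituted alkene. The forecaster judged the carbon-sulfur double bond to be weak and reluctant next to the single bond in the ring. It concluded that the open thiocarbonyl form would be the less stable isomer and that the step would be uphill. That climb should raise the barrier above what a simple opening would show. A figure for the barrier would come from weighing these two sides.

How long should S2-C4 be at the saddle point? The forecaster reasoned that a carbon-sulfur single bond would be long and soft. It expected the bond at the transition state to be stretched far beyond its length in the reactant.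

And the look of the transition state? The forecaster pictured a ring that would still be short of the open chain. It concluded that the transition state would be central.

Now to the energies. Energies are given in free energy (harmonic, 1 atm) at ωB97M-V/def2-TZVP//B3LYP-D3(BJ)/def2-SVP in the gas phase, unless something else is named, and a barrier is counted from the minimum at the reactant end of the path. The path has a single stage. Between ring and chain the calculation finds a reaction energy of 20.8 kcal/mol in free energy (harmonic, 1 atm) between the minima at the two ends of the path at ωB97M-V/def2-TZVP//B3LYP-D3(BJ)/def2-SVP in the gas phase.

How great is the climb to the saddle point? The computed path has a barrier of 28.7 kcal/mol in free energy (harmonic, 1 atm) above the minimum at the reactant end of the path at ωB97M-V/def2-TZVP//B3LYP-D3(BJ)/def2-SVP in the gas phase. The blind forecast of 27.0 kcal/mol for the barrier in free energy (harmonic, 1 atm) above the minimum at the reactant end of the path at ωB97M-V/def2-TZVP//B3LYP-D3(BJ)/def2-SVP in the gas phase was 1.7 kcal/mol too low, which counts as a hit.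

What happens to the breaking bond? The optimised structures have S2-C4 measuring 1.86 Å at the reactant end of the path and S2-C4 measuring 2.63 Å at the transition state. The forecast of 2.45 Å for S2-C4 was 0.18 Å too short.

What of the two atoms at its ends? By bond order is meant the Wiberg bond order in the IAO basis, by charge the IAO charge, at B3LYP-D3(BJ)/def2-SVP. The sulfur end carries a charge of 0.17 e on S2 at the reactant end of the path and then a charge of -0.06 e on S2 at the transition state. The carbon end carries a charge of -0.01 e on C4 at the reactant end of the path and then a charge of 0.13 e on C4 at the transition state.

How far have the bonds come at the saddle point? S2-C4 has made 74% of its change in bond order, with an S2-C4 bond order of 0.27. At the two ends of the chain the structure shows an S2-C8 bond order of 1.55 and a C4-C9 bond order of 1.47. Along its middle come a C1-C7 bond order of 1.38, a C9-C1 bond order of 1.30 and a C7-C8 bond order of 1.38. The blind forecast that the transition state would be central does not hold: the saddle point is late.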